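The ring in which the bonds change at the saddle point of `c1ccc([N+:7](=[CH2:5])[O-:9])cc1.C[C:3](C=O)=[CH2:2]>>C[C@:3]1(C=O)[CH2:5][N:7](c2ccccc2)[O:9][CH2:2]1` has five atoms: C5, N7, O9, C2 and C3. Three of them come from `[CH2:5]=[N+:7]([O-:9])c1ccccc1`. There C5 is a methylene end doubly bonded to N7, N7 bears the phenyl group and a positive formal charge, and O9 on N7 bears a negative formal charge. The other two are the alkene carbons of `[CH2:2]=[C:3](C)C=O`: C3 carries the methyl and formyl groups, and C2 is a methylene end. Two bonds form, C5-C3 and O9-C2. C5-N7 drops to a single bond, and C3-C2 drops to a single bond. In the product, `C[C@@:3]1(C=O)[CH2:2][O:9][N:7](c2ccccc2)[CH2:5]1`, the five atoms stand in a ring with no formal charges; the phenyl group stays on N7, and the methyl and formyl groups stay on C3, now a stereocentre. The step drawn here, read from left to right, is a 1,3-dipolar cycloaddition of a nitrone to an alkene.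

The saddle point, exo and with the formyl group s-trans to the reacting C3-C2 double bond, and the minima on both sides were optimised at B3LYP-D3(BJ)/def2-SVP, and every other level is a single point on those geometries. How high is the barrier at each level, and how far does the number differ from one level to another? What does the whole step release or cost at each of them? Unless the sentence names something else, read every energy as electronic energy at B3LYP-D3(BJ)/def2-SVP in the gas phase and every barrier as measured from the separated molecules.

The basis set alone changes at the first new level. Here, going from B3LYP-D3(BJ)/def2-SVP to B3LYP-D3(BJ)/def2-TZVP//B3LYP-D3(BJ)/def2-SVP, in electronic energy in the gas phase, raises the barrier, counted from the separated molecules, by 4.7 kcal/mol. Two other functionals come next, each with that same basis set. For the first of them, going from B3LYP-D3(BJ)/def2-SVP to M06-2X/def2-TZVP//B3LYP-D3(BJ)/def2-SVP, in electronic energy in the gas phase, raises the barrier, counted from the separated molecules, by 5.8 kcal/mol. For the second, going from B3LYP-D3(BJ)/def2-SVP to ωB97M-V/def2-TZVP//B3LYP-D3(BJ)/def2-SVP, in electronic energy in the gas phase, raises the barrier, counted from the separated molecules, by 5.5 kcal/mol. The last level keeps the basis set of the geometry's own level and has another functional. With it, going from B3LYP-D3(BJ)/def2-SVP to ωB97X-D/def2-SVP//B3LYP-D3(BJ)/def2-SVP, in electronic energy in the gas phase, raises the barrier, counted from the separated molecules, by 2.5 kcal/mol.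

The barriers themselves stand in the same order of levels: on the geometries optimised at B3LYP-D3(BJ)/def2-SVP, the saddle point's and those of the minima on both sides, the barrier in electronic energy above the separated molecules in the gas phase comes to 2.2 kcal/mol at B3LYP-D3(BJ)/def2-SVP, 6.9 kcal/mol at B3LYP-D3(BJ)/def2-TZVP, 8.0 kcal/mol at M06-2X/def2-TZVP, 7.7 kcal/mol at ωB97M-V/def2-TZVP and 4.7 kcal/mol at ωB97X-D/def2-SVP.

Now the energy of the whole step, from the two reactants to the product. The calculation places it at a reaction energy of -30.6 kcal/mol at B3LYP-D3(BJ)/def2-SVP in the gas phase, in electronic energy, between the separate, relaxed molecules of the two sides. Next in the sequence stands a reaction energy of -23.2 kcal/mol at B3LYP-D3(BJ)/def2-TZVP//B3LYP-D3(BJ)/def2-SVP in the gas phase, in electronic energy, between the separate, relaxed molecules of the two sides. The two other functionals with that basis set give a reaction energy of -33.2 kcal/mol at M06-2X/def2-TZVP//B3LYP-D3(BJ)/def2-SVP in the gas phase, in electronic energy, between the separate, relaxed molecules of the two sides and a reaction energy of -34.2 kcal/mol at ωB97M-V/def2-TZVP//B3LYP-D3(BJ)/def2-SVP in the gas phase, in electronic energy, between the separate, relaxed molecules of the two sides. The sequence ends with a reaction energy of -38.1 kcal/mol at ωB97X-D/def2-SVP//B3LYP-D3(BJ)/def2-SVP in the gas phase, in electronic energy, between the separate, relaxed molecules of the two sides.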